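On seeing `C=CC[N+:1](=[CH2:5])[O-:9].O=[N+]([O-])/[CH:8]=[CH:2]/C(F)(F)F>>C=CC[N:1]1[CH2:5][C@@H:8]([N+](=O)[O-])[C@H:2](C(F)(F)F)[O:9]1`, the forecaster thought that O9 would be the nucleophilic end of the pair and that C5 would be the mildly electrophilic end. As drawn, from left to right, this step is a 1,3-dipolar cycloaddition of a nitrone to an alkene. Here partner A is `C=CC[N+:1](=[CH2:5])[O-:9]`, which bears N1, C5 and O9, and partner B is `O=[N+]([O-])/[CH:8]=[CH:2]/C(F)(F)F`, which bears C2 and C8.

What can be read straight off the drawing? In partner A, N1 is double-bonded to C5, single-bonded to O9, and carries the allyl group, whose own double bond is drawn alike on both sides. In partner B, C8 and C2 are joined by a double bond, the nitro group stands on C8 and the trifluoromethyl group stands on C2. Two bonds must form, C5-C8 and O9-C2. C5-N1 drops to a single bond, and so does C8-C2. The product is a five-membered ring of N1, C5, C8, C2 and O9.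

The rest was inference. The forecaster reasoned that the nitro group would make C2 the strongly electrophilic site. It reasoned that O9 reaching for C2 would be the driving interaction. The forecaster expected a short O9-C2 distance and a long C5-C8 distance at the transition state. The forecaster argued that activation by both groups and an exothermic ring closure would make that transition state early. The forecaster reasoned that a count from the prereactive complex would have part of the entropy loss already paid, and it settled on a figure for the barrier from there.

A sceptic would want each of those claims tested separately, beginning with the shape of the path. Is there any intermediate to reckon with between the two ends? The path runs in one stage.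

With a single saddle point to examine, the distances come next. Take C5-C8. The optimised structure has C5-C8 at 2.18 Å at the transition state. The forecast of 2.45 Å for C5-C8 turned out 0.27 Å too long.

The other new bond comes out as O9-C2 at 1.93 Å. The forecast of 1.95 Å for O9-C2 turned out 0.02 Å too long, which counts as a hit.

What are these contacts to be measured against? The finished ring has C5-C8 at 1.53 Å at the product end of the path and O9-C2 at 1.43 Å.

A distance still leaves open how much bonding it carries, and that has to be known separately. For this, the charges are IAO charges and the bond orders are of Wiberg's kind, in the IAO basis, at B3LYP-D3(BJ)/def2-SVP. The bond order of O9-C2 at the transition state, 0.46, is larger than that of C5-C8, 0.37.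

What about the bonds that give up order on the way? In the calculation, the saddle point has a C5-N1 bond order of 1.42 at the transition state, a C8-C2 bond order of 1.37 and an N1-O9 bond order of 1.19.

How far has the change gone, then, on the scale from one end of the path to the other? C5-C8 stands at 35% of its change in bond order, and O9-C2 stands at 44% of its change in bond order. The two forming bonds have made 39% of their change in bond order on average. The blind forecast that the transition state would be early holds: the saddle point is early.

Has any charge crossed between the partners by this point? Partner A has given up 0.17 e of charge at the transition state, and partner B has taken up 0.17 e of charge at the transition state.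

Which pair of frontier orbitals could carry that flow? Partner A has the HOMO of partner A at -6.1 eV at B3LYP-D3(BJ)/def2-SVP and the LUMO of partner A at -0.7 eV at B3LYP-D3(BJ)/def2-SVP. Partner B has the HOMO of partner B at -8.7 eV at B3LYP-D3(BJ)/def2-SVP and the LUMO of partner B at -3.3 eV at B3LYP-D3(BJ)/def2-SVP. The gap from the HOMO of partner A to the LUMO of partner B at B3LYP-D3(BJ)/def2-SVP, 2.8 eV, is smaller than the gap from the HOMO of partner B to the LUMO of partner A at B3LYP-D3(BJ)/def2-SVP, 8.0 eV.

Energies need a convention before they mean anything: energies are given in free energy (harmonic, 1 atm) at ωB97M-V/def2-TZVP//B3LYP-D3(BJ)/def2-SVP in the gas phase and a barrier is counted from the complex of the two partners, unless something else is named.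

What does it cost to bend each partner into its shape at the saddle point? The electronic distortion energy of partner A at B3LYP-D3(BJ)/def2-SVP in the gas phase, 14.5 kcal/mol, is larger than that of partner B, 13.2 kcal/mol. Against that cost stands an electronic interaction energy of -35.1 kcal/mol between the two distorted partners at the transition state at B3LYP-D3(BJ)/def2-SVP in the gas phase.

Two questions remain, and the depth of the product comes before the height of the pass. For the whole step there is a reaction energy that comes to -27.1 kcal/mol in free energy (harmonic, 1 atm) between the minima at the two ends of the path at ωB97M-V/def2-TZVP//B3LYP-D3(BJ)/def2-SVP in the gas phase.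

How high, finally, is the pass itself? The calculation arrives at a barrier that comes to 10.2 kcal/mol in free energy (harmonic, 1 atm) above the complex of the two partners at ωB97M-V/def2-TZVP//B3LYP-D3(BJ)/def2-SVP in the gas phase. The blind forecast of 20.0 kcal/mol for the barrier in free energy (harmonic, 1 atm) above the complex of the two partners at ωB97M-V/def2-TZVP//B3LYP-D3(BJ)/def2-SVP in the gas phase turned out 9.8 kcal/mol too high.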